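`[H]/N=[CH:6]/[CH2:2]/[C:4](=N\[H])[O:8]C`

Three bonds carry this step: C6-O8 forms, while C2-C6 breaks and C4-O8 breaks. The starting molecule is `[H]/N=[CH:6]/[CH2:2]/[C:4](=N\[H])[O:8]C`. In it the methylene carbon C2 joins two imine carbons, C6 and C4. C6 bears one hydrogen atom; C4 bears the methoxy oxygen O8. The step moves the methoxy group from C4 to C6 and cuts the chain at C2. The whole change reads `[H]/N=[CH:6]/[CH2:2]/[C:4](=N\[H])[O:8]C>>N=[C:4]=[CH2:2].[H]/N=[CH:6]/[O:8]C`. One fragment, `[H]/N=[CH:6]/[O:8]C`, holds C6 with its imine nitrogen and the newly attached O8. The other fragment, `N=[C:4]=[CH2:2]`, keeps C2 and C4. In this fragment C2-C4 rises to a double bond, drawn next to the double bond from C4 to nitrogen. The atoms C2, C4, O8 and C6 are linked in the reactant as a chain, and the new bond joins the two ends of that chain. At the saddle point the reacting atoms form a ring of four atoms.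

The saddle point and the minima on both sides of it were optimised at B3LYP-D3(BJ)/def2-SVP in the gas phase. The two other levels are single points on these structures. How high is the barrier of such an exchange through four atoms? By how much does the number differ when another level evaluates the same structures? What does the fragmentation cost between the two ends of the path?

For everything below, energies are given in electronic energy at B3LYP-D3(BJ)/def2-SVP in the gas phase, unless something else is named, and a barrier is counted from the minimum at the reactant end of the path. The shifts come before the absolute values. According to the single points, going from B3LYP-D3(BJ)/def2-SVP to M06-2X/def2-TZVP//B3LYP-D3(BJ)/def2-SVP, in electronic energy in the gas phase, raises the barrier, counted from the minimum at the reactant end of the path, by 3.0 kcal/mol. For the remaining level, going from B3LYP-D3(BJ)/def2-SVP to ωB97M-V/def2-TZVP//B3LYP-D3(BJ)/def2-SVP, in electronic energy in the gas phase, raises the barrier, counted from the minimum at the reactant end of the path, by 3.8 kcal/mol.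

The barriers themselves stand in the same order of levels: keeping the structures of the saddle point and of the minima on both sides as B3LYP-D3(BJ)/def2-SVP gave them, the barrier in electronic energy above the minimum at the reactant end of the path in the gas phase is 82.2 kcal/mol at B3LYP-D3(BJ)/def2-SVP, 85.2 kcal/mol at M06-2X/def2-TZVP and 85.9 kcal/mol at ωB97M-V/def2-TZVP.

The energy between the two ends of the path is a separate quantity. The optimised minima yield a reaction energy in electronic energy between the minima at the two ends of the path at B3LYP-D3(BJ)/def2-SVP in the gas phase that comes to 26.9 kcal/mol. The next level returns a reaction energy in electronic energy between the minima at the two ends of the path at M06-2X/def2-TZVP//B3LYP-D3(BJ)/def2-SVP in the gas phase that comes to 26.3 kcal/mol. The remaining single points give a reaction energy in electronic energy between the minima at the two ends of the path at ωB97M-V/def2-TZVP//B3LYP-D3(BJ)/def2-SVP in the gas phase that comes to 27.6 kcal/mol.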